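`CO[C:2](C)=[C:9]=O.FC(F)[CH:5]=[O:8]>>CO[C@@:2]1(C)[C:9](=O)[O:8][C@H:5]1C(F)F`

`CC(C)[C:2](C)=[C:9]=O.FC(F)[CH:5]=[O:8]>>CC(C)[C@:2]1(C)[C:9](=O)[O:8][C@@H:5]1C(F)F`

The pair shown is made of two reactions of a single class: each time, from left to right as drawn, a [2+2] cycloaddition of a ketene with a carbonyl compound to a beta-lactone.

The methoxy member carries a methoxy group on C2 where the isopropyl member carries an isopropyl group. On the left-hand side of each reaction stand two separate molecules. One is the ketene, in which C2 also bears a methyl group and is double-bonded to C9, and C9 is double-bonded to its oxygen. The other, identical in both members, is an aldehyde whose carbonyl carbon C5 is double-bonded to O8 and bears a difluoromethyl group. On the right-hand side stands one molecule, a beta-lactone with a four-membered ring. That ring runs from C2 through C9 and O8 to C5 and back to C2. The right-hand side has two bonds that the left-hand side lacks: C2-C5 forms and C9-O8 forms. C2-C9 drops to a single bond, and C5-O8 drops to a single bond; neither pair of atoms comes apart. The group that differs is attached directly to C2 on both sides, an atom whose bonds change: on the left C2 is a ketene carbon, and on the right it is a ring carbon bonded to C5 and C9.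

Reaction energies are ranked with their signs, the more negative being the lower, and not ranked at 1.0 kcal/mol or less apart; only the level changes; the reaction energies stay electronic and in the gas phase; one definition serves both members: right-hand side less left-hand side, taken between the separate, relaxed molecules of the two sides; the structures of reactants and products were optimised once, at B3LYP-D3(BJ)/def2-SVP, and both levels use them.

For the reaction energy at B3LYP-D3(BJ)/def2-SVP the calculation returns -47.4 kcal/mol for the methoxy member and -39.8 kcal/mol for the isopropyl member; the difference comes to 7.6 kcal/mol, and the lower value belongs to the methoxy member.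

The methoxy member's reaction energy at B3LYP-D3(BJ)/def2-TZVP amounts to -39.8 kcal/mol, the isopropyl member's to -30.3 kcal/mol, so that the methoxy member lies 9.5 kcal/mol lower.

The difference, the isopropyl member's reaction energy less the methoxy member's, is itself a reaction energy: that of a formal exchange, the isopropyl member's reaction run forwards and the methoxy member's run backwards.

Between B3LYP-D3(BJ)/def2-SVP and B3LYP-D3(BJ)/def2-TZVP the shifts in reaction energy are +7.6 kcal/mol for the methoxy member, +9.5 kcal/mol for the isopropyl member; the difference was +7.6 kcal/mol and becomes +9.5 kcal/mol: a change of 1.9 kcal/mol.

Within the class (461 counted pairs from 357 reactions), this change of level shifts a reaction energy by 6.2 kcal/mol and the difference within a pair by 0.4 kcal/mol, median sizes; in eight pairs out of ten the difference changes by at most 1.1 kcal/mol; ranking is possible at B3LYP-D3(BJ)/def2-SVP for 393 pairs: at B3LYP-D3(BJ)/def2-TZVP the ranking comes out the same in 382, opposite in none, too close to call in 11; this pair was itself counted for the class.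

In the case of one more pair from this class, carry the difference at B3LYP-D3(BJ)/def2-SVP over unchanged; eight times out of ten the difference at B3LYP-D3(BJ)/def2-TZVP lies within 1.1 kcal/mol of that; the lower member stays the lower in 382 of 393 pairs that can be ranked; single reaction energies are shifted at least twice as much, 6.2 kcal/mol against 0.4 kcal/mol in the median; the 1.1 kcal/mol reflects how the differences scatter, not how accurate either level is.

The rule, applied to this pair, misses by 1.9 kcal/mol, outside the 1.1 kcal/mol allowed; and the methoxy member keeps the lower reaction energy from B3LYP-D3(BJ)/def2-SVP to B3LYP-D3(BJ)/def2-TZVP.

How often such an estimate holds was counted on some computed cases of the class; for further cases it may hold less often.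

On the same geometries the more reliable ωB97M-V/def2-TZVP gives reaction energies of -47.9 kcal/mol for the methoxy member and -38.4 kcal/mol for the isopropyl member.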